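Notes to self on one aryl ether rearrangement. The forecaster saw the structures, the bonds that change, the level and the medium, and it saw no energy, length or bond order from the calculation.

So start where it started. The reactant is `[CH2:11]=[CH:6][CH2:5][O:10][c:9]1[cH:8][cH:1][cH:3]c(-c2ccc(Cl)cc2)c1`: a benzene ring with an allyl ether oxygen, O10, on C9 and a chlorophenyl group meta to that oxygen. The allyl chain runs from O10 through C5 and C6 to C11, and C6-C11 is its double bond. C8 is the ring carbon next to C9. The product is `[CH2:5]=[CH:6][CH2:11][C@H:8]1[CH:1]=[CH:3]C(c2ccc(Cl)cc2)=C[C:9]1=[O:10]`, a ring ketone. O10-C5 breaks and C8-C11 forms, so the chain now hangs on C8 by its far end. C9-O10 rises to a double bond, and so does C5-C6, while C6-C11 drops to a single bond. In the ring, C8-C9 and C8-C1 each drop to a single bond, and C1-C3 rises to a double bond. The transition state is a chair, with six of the eight labelled atoms in its ring.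

The forecaster reasoned that the main cost would be the benzene ring giving up its special stability at the transition state. It thought the chlorophenyl group would be too remote from C8 to change that cost much. It assumed the unsubstituted allyl fragment would offer no stabilisation at C5 or C11. The forecaster concluded that the barrier would sit near the middle of the range for these rearrangements, since the transition state would be tightly ordered and would get no solvent assistance. The forecaster pictured O10-C5 stretched beyond a normal single bond at the transition state. It expected C8-C11 to be still long there. It reasoned that the ring would be already distorted at that point, since the product would sit above the ether in free energy and lack the benzene ring. The forecaster judged that the transition state would be best described as central.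

Now the calculation. It locates a saddle point with a single imaginary frequency of 388i cm-1, and the path runs in one stage.

Start with the ether bond. The path opens with an O10-C5 distance of 1.42 Å at the reactant end of the path, and the saddle point has an O10-C5 distance of 2.12 Å at the transition state. The forecast of 1.95 Å for O10-C5 is 0.17 Å shorter than the calculated value.

Now the new carbon-carbon bond. The finished bond has a C8-C11 distance of 1.56 Å at the product end of the path, and the saddle point has a C8-C11 distance of 2.19 Å at the transition state. The forecast of 2.25 Å for C8-C11 is 0.06 Å longer than the calculated value and counts as a hit.

How far has each bond come? By bond order is meant the Wiberg bond order in the IAO basis, by charge the IAO charge, at B3LYP-D3(BJ)/def2-SVP. The saddle point shows C8-C11 with a bond order of 0.38 at the transition state and O10-C5 with a bond order of 0.30. In the ring stand C8-C9 with a bond order of 1.17, C8-C1 with a bond order of 1.25 and C1-C3 with a bond order of 1.60. The carbon-oxygen bond on the ring has C9-O10 with a bond order of 1.44, and the allyl chain has C5-C6 with a bond order of 1.51 and C6-C11 with a bond order of 1.42. O10-C5 has covered 69% of the way to its product bond order, while C8-C11 has covered 40% of the way to its product bond order. On average the two forming and breaking bonds stand at 54% of their change in bond order.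

Next, the overall look of the saddle point. The blind forecast that the transition state would be central holds: the transition state is central. O10-C5 is further along than C8-C11 at the transition state, at a synchronicity of 0.73 at the transition state. C8-C11 makes up 51% of the stretching of the two forming and breaking bonds in the imaginary mode, and O10-C5 makes up 49% of the stretching of the two forming and breaking bonds in the imaginary mode.

Charges on the atoms of the breaking bond come next. The path opens with O10 with a charge of -0.33 e at the reactant end of the path, and the saddle point has O10 with a charge of -0.45 e at the transition state. At the other end of that bond, the path opens with C5 with a charge of -0.04 e at the reactant end of the path, and the saddle point has C5 with a charge of -0.15 e at the transition state. On the forming side, the path opens with C8 with a charge of -0.17 e at the reactant end of the path, and the saddle point has C8 with a charge of -0.15 e at the transition state. Its partner atom starts as C11 with a charge of -0.28 e at the reactant end of the path and stands at the saddle point as C11 with a charge of -0.20 e at the transition state.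

Last, the energies. Unless something else is named, an energy here is a free energy (low modes after Grimme, 1 atm) at ωB97M-V/def2-TZVP on geometries from B3LYP-D3(BJ)/def2-SVP in the gas phase, and a barrier is counted from the minimum at the reactant end of the path. The step carries a reaction energy of 9.6 kcal/mol in free energy (low modes after Grimme, 1 atm) between the minima at the two ends of the path at ωB97M-V/def2-TZVP//B3LYP-D3(BJ)/def2-SVP in the gas phase. The climb to the saddle point comes out as a 39.2 kcal/mol barrier in free energy (low modes after Grimme, 1 atm) above the minimum at the reactant end of the path at ωB97M-V/def2-TZVP//B3LYP-D3(BJ)/def2-SVP in the gas phase. The blind forecast of 32.5 kcal/mol for the barrier in free energy (low modes after Grimme, 1 atm) above the minimum at the reactant end of the path at ωB97M-V/def2-TZVP//B3LYP-D3(BJ)/def2-SVP in the gas phase lies 6.7 kcal/mol under the calculated value.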